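`Fc1c(F)c(F)c([C:9]2=[CH:6][C:4](=[O:10])[C:5](=[O:3])[O:2]2)c(F)c1F`

Start with what sits where on the five-membered ring. C9 carries the pentafluorophenyl group and is joined to the ring oxygen O2. A double bond joins C9 to C6, the one ring carbon that bears a hydrogen. C4, next to C6, bears the carbonyl oxygen O10. C5 sits between C4 and O2 and bears the second carbonyl oxygen, O3. The two carbonyl carbons therefore stand side by side. The reaction as drawn is `Fc1c(F)c(F)c([C:9]2=[CH:6][C:4](=[O:10])[C:5](=[O:3])[O:2]2)c(F)c1F>>Fc1c(F)c(F)c([C:9]([CH:6]=[C:4]=[O:10])=[O:2])c(F)c1F.[C-:5]#[O+:3]`. The step drawn here, read from left to right, is a loss of carbon monoxide from a furan-2,3-dione to an alpha-oxoketene.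

The drawing has two bonds breaking, O2-C5 and C5-C4, and both belong to C5. C5 leaves with O3 as carbon monoxide. O2-C9 rises to a double bond, C4-C6 rises to a double bond, C5-O3 rises to a triple bond and C6-C9 drops to a single bond.

From these structures the forecaster reasoned that O2-C5 would break with the most assistance. It argued that O2 could push its electrons into C9 and relay the shift toward C4. Cleavage of C5-C4 was thought to gain little until the pi system had begun to rearrange. The forecaster expected O2-C5 to lengthen ahead of C5-C4. The forecaster expected one transition state leading straight from the reactant to the separated products. The forecaster reasoned that the products would be very stable, so the transition state should be central, roughly midway along. It also guessed a figure for the barrier.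

Now to the calculation. Unless something else is named, an energy here is an electronic energy at B3LYP-D3(BJ)/def2-SVP in the gas phase, and a barrier is counted from the minimum at the reactant end of the path. The bond orders are of Wiberg's kind, in the IAO basis.

Take the two ring bonds at C5, O2-C5 and C5-C4. 25% into the stretch of the path in which the bonds change, the electronic energy at B3LYP-D3(BJ)/def2-SVP in the gas phase stands at 21.1 kcal/mol above the minimum at the reactant end of the path; O2-C5 is 1.84 Å long (bond order 0.48), C5-C4 is 1.76 Å long (0.69).

Do O2-C5 and C5-C4 change together or one after the other? The blind forecast that O2-C5 would change before C5-C4 along the path holds: along the path C5-C4 lags behind O2-C5. O2-C5 reaches half of its change at 25% of the stretch of the path in which the bonds change, and C5-C4 reaches half of its change at 44% of that stretch.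

Where does the transition state lie? The transition state comes at 47% of that stretch. For its height the calculation gives a 26.0 kcal/mol barrier in electronic energy above the minimum at the reactant end of the path at ωB97M-V/def2-TZVP//B3LYP-D3(BJ)/def2-SVP in the gas phase. The figure that goes with the path itself is a 27.0 kcal/mol barrier in electronic energy above the minimum at the reactant end of the path at B3LYP-D3(BJ)/def2-SVP in the gas phase. The blind forecast of 30.0 kcal/mol for the barrier in electronic energy above the minimum at the reactant end of the path at B3LYP-D3(BJ)/def2-SVP in the gas phase was 3.0 kcal/mol too high.

How far have the two breaking bonds gone by the transition state? The blind forecast that the transition state would be central does not hold: the two breaking bonds have made 66% of their change in bond order at the transition state, on average: by that measure (under 40% early, over 60% late) it is late; where it lies on the way, in per cent of the stretch, is another measure.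

Back to O2-C5 and C5-C4 for one more look. 50% into the stretch of the path in which the bonds change, the electronic energy at B3LYP-D3(BJ)/def2-SVP in the gas phase stands at 26.9 kcal/mol above the minimum at the reactant end of the path; O2-C5 is 2.11 Å long (bond order 0.22), C5-C4 is 2.08 Å long (0.35). At 50% of that stretch the path is not yet at its end: the energy there lies 9.9 kcal/mol above the minimum at the product end of the path. The step as a whole has a reaction energy of 17.0 kcal/mol in electronic energy between the minima at the two ends of the path at B3LYP-D3(BJ)/def2-SVP in the gas phase. At this level the products lie above the reactant, so the forecaster's guess that they would be very stable does not hold.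

Does the path run in one go or in stages? The blind forecast that the path would run in one stage holds: the path runs in one stage. With the geometries unchanged, a better level, ωB97M-V/def2-TZVP, gives this step a reaction energy of +9.6 kcal/mol.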